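Look first at what the drawing puts on the reacting atoms: `O=[S@@:8]1[CH2:4][CH:9]=[CH:7][C@H:6](c2ccccn2)[O:2]1>>O=[S:8]=[O:2].c1ccc(/[CH:6]=[CH:7]/[CH:9]=[CH2:4])nc1`. The step drawn here, read from left to right, is a retro-hetero-Diels-Alder loss of sulfur dioxide from a sultine to a diene. What sits at C6? You find one hydrogen, the ring oxygen O2 and a pyridine ring, joined through the ring carbon next to its nitrogen. And at S8? You find O2, the methylene carbon C4 and an exocyclic oxygen doubly bonded to sulfur. The sultine on the left is a six-membered ring of S8, O2, C6, C7, C9 and C4, with a double bond between C9 and C7, and both S8 and C6 are drawn as stereocentres. What stands on the right? You have two molecules: sulfur dioxide, in which S8 carries O2 and the former exocyclic oxygen, and an open-chain diene with the pyridine ring on C6 and a methylene end at C4. Which bonds are gone? C4-S8 breaks, and C6-O2 breaks. What becomes of the bonds between the remaining neighbours? C4-C9 rises to a double bond. C7-C6 rises to a double bond, drawn trans. C9-C7 drops to a single bond. O2-S8 rises to a double bond. The comparison is of electronic energies in the gas phase; both levels are run on one set of geometries, from B3LYP-D3(BJ)/def2-SVP; each reaction energy is taken between the separate, relaxed molecules of the two sides. The reaction energy of this step is 10.3 kcal/mol at B3LYP-D3(BJ)/def2-SVP, 5.7 kcal/mol at ωB97M-V/def2-TZVP: the reaction energy shifts by -4.6 kcal/mol. Within the class, over 326 counted steps, the shift has its median at -5.8 kcal/mol; -6.9 kcal/mol to -4.1 kcal/mol holds eight of ten; this step is among those counted and lies inside that span. For a further step in this class, the class's rule gives its reaction energy at ωB97M-V/def2-TZVP as the one at B3LYP-D3(BJ)/def2-SVP less 5.8 kcal/mol, with a margin of 1.7 kcal/mol, as far as that span reaches from the median; what the margin covers is the shift's spread among the counted steps, not the error of either level. Worked on this step, 10.3 kcal/mol less 5.8 kcal/mol makes 4.5 kcal/mol, against 5.7 kcal/mol at ωB97M-V/def2-TZVP; 1.2 kcal/mol apart, inside the margin.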